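`c1c(F)ccc(c1)C(Nc1n[cH:8][c:7]([n:1]1C)-[c:6]1[c:2](ccc[cH:4]1)[O:3]C)=O`

A: An imidazole ring and a benzene ring, joined by the single bond C6-C7, form the core of `c1c(F)ccc(c1)C(Nc1n[cH:8][c:7]([n:1]1C)-[c:6]1[c:2](ccc[cH:4]1)[O:3]C)=O`, case A. On the imidazole carbon between its ring nitrogens sits an amide nitrogen, and the amide carbonyl leads on to a further benzene ring with fluorine opposite the attachment.

B: What flanks that bond?

A: Around C6-C7 of case A, N1 bears a methyl group, C8 bears a hydrogen, C2 bears a methoxy group and C4 bears a hydrogen.

B: The origin of coordinates and energies is OrbMol v2 (a neural network potential).

A: Then `O(C)[c:13]1ccc([cH:9][c:14]1-[c:10]1[c:12]([CH3:11])cc2C(CC(N(CC)c2[cH:15]1)=O)(C)C)/C=C/C(O)=O`, case B: a benzene ring fused to a lactam ring, with an ethyl group on the lactam nitrogen and a carbon bearing two methyl groups in the same ring. Through C10-C14 that fused benzene ring holds a second benzene ring, which carries a propenoic acid chain on the carbon next to C9.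

B: And the neighbours of that bond?

A: Of the four atoms beside the axis of case B, C12 bears a methyl group, C15 bears a hydrogen, C13 bears a methoxy group and C9 bears a hydrogen.

B: The third, `O[C@@H]1C[C@H](OC(=O)C1)/C=C/[c:24]1c(Cl)cc([cH:23][c:22]1-[c:19]1[c:20](ccc[cH:21]1)[CH3:18])Cl`, case C, has a benzene ring with two chlorine atoms, a ring hydrogen between them, and an alkene chain that ends on a lactone ring bearing a hydroxy group. C19-C22 joins this ring to a second benzene ring.

A: Next to the axis of case C, C20 bears a methyl group, C21 bears a hydrogen, C24 bears an alkene or imine carbon and C23 bears a hydrogen.

B: In each the step is the passage of two linked aromatic rings through one plane. How do the barriers rank, and what happens on the way over?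

A: Take the edges first. At the saddle point C2 of case A faces C8 and C4 faces N1. In the flat form of case B C12 lines up with C9, and C15 with C13. Going through the plane brings C20 of case C past C23 and C21 past C24.

B: And the angle between the rings?

A: The angle between the two ring planes of case A goes from about 45° at the start to 7° in the transition structure and to about 60° at the end. At the saddle point the twist of one ring against the other of case B comes to 0°; it is about 60° at the start and about 65° at the end. The twist of one ring against the other of case C moves from about 80° through 1° at the saddle point to about 80°.

B: Which contacts tighten at the saddle point?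

A: Where C2 of case A passes C8, O3···H8 closes to 2.18 Å at the transition state. At the saddle point, where C12 of case B meets C9, H11···H9 is down to 1.90 Å. On the edge where C20 of case C faces C23, the closest contact at the transition state is H18···H23 at 1.88 Å.

B: The potential stands in for ωB97M-V with def2-TZVPD.

A: Now the energies. Numbers mean gas-phase electronic energy, measured from the starting form.

B: The first path crosses a saddle point 5.5 kcal/mol above the start for case A.

A: Each barrier comes from one starting conformer only.

B: The other paths climb over a barrier of 12.5 kcal/mol for case B and a barrier of 17.8 kcal/mol for case C.

A: The barriers rise in the order case A, case B, case C.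

B: What about the ends of the paths?

A: The second minimum of case A sits 1.4 kcal/mol above the first. The end of case B lies at 0.1 kcal/mol against the start, which counts as level.

B: The molecules differ in more than the groups next to the axis.

A: End minus start of case C is 0.6 kcal/mol, too little to call one the lower.

B: Each molecule has one computed transition state here, and others may exist.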